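How do I read this step from its structures, and what barrier do I allow for on a next one like it?

Look first at the groups on the reacting atoms in the reaction as drawn: `[BH3-:1][NH3+:8].c1cncc(C[CH:6]=[O:9])c1>>[BH2:1][NH2:8].c1cncc(C[CH2:6][OH:9])c1`. As drawn, from left to right, this step is a transfer of two hydrogens from an amine borane to a carbonyl group.

The amine borane is ammonia borane, one boron atom B1 bonded to one nitrogen atom N8. B1 carries three hydrogens, H1 among them, and a formal negative charge. N8 carries three hydrogens, H8 among them, and a formal positive charge. No carbon stands on either atom. The partner is an aldehyde. Its carbonyl carbon C6 is double-bonded to O9 and carries one hydrogen and a methylene group, and O9 carries nothing else. The methylene group links C6 to a pyridine ring, at the ring carbon two bonds away from the ring nitrogen. That ring has six atoms, five carbons and one nitrogen. None of its bonds changes as drawn.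

Now the changes. Two bonds break, H8-N8 and B1-H1, and two form, H8-O9 and H1-C6, which places H8 on the oxygen end and H1 on the carbon end of the carbonyl group. In the same step C6-O9 drops to a single bond. New in the products are a hydroxyl group at O9 and a second hydrogen at C6, which makes the aldehyde a primary alcohol. On the other side, B1 and N8 now bear two hydrogens each, with their formal charges gone.

Barriers from the complex of the two partners, in electronic energy, in the gas phase, on geometries optimised at B3LYP-D3(BJ)/def2-SVP. At B3LYP-D3(BJ)/def2-SVP the saddle point lies 5.5 kcal/mol below the separated molecules and above the complex to which they first bind, 14.5 kcal/mol below them: the barriers here count from that complex. Keep basis-set superposition in mind: with a double-zeta basis, partners that sit close use each other's basis functions, so the complex and the saddle point both come out a few kcal/mol too low relative to the separated molecules. This step's barrier reads 9.0 kcal/mol at B3LYP-D3(BJ)/def2-SVP and 13.3 kcal/mol at ωB97M-V/def2-TZVP, a move by +4.3 kcal/mol. Among the 155 steps of its class computed alike the median move is +3.4 kcal/mol; between +2.4 kcal/mol and +4.3 kcal/mol lie eight of ten: this step lies at the upper edge of that span. The barrier at B3LYP-D3(BJ)/def2-SVP with the class's median added came within 1.0 kcal/mol of the barrier at ωB97M-V/def2-TZVP in eight of ten or more of these steps: allow for as much on a next step of the class. On this step itself 9.0 kcal/mol with the median added gives 12.4 kcal/mol, 0.9 kcal/mol from the 13.3 kcal/mol at ωB97M-V/def2-TZVP: within that allowance; without the median added the miss is 4.3 kcal/mol; this step is one of the 155 steps counted.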